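`C[C:7](=[O:6])[C:3](c1ccccn1)=[C:5]=[O:10].[CH2:1]=[O:2]`

The one position that varies in this case is the group on C3, and four groups are tried there: 2-pyridyl, dimethoxymethyl, isobutyl and 3-pyridyl. The reaction is the same for each of them, and the 2-pyridyl member can stand for the rest: `C[C:7](=[O:6])[C:3](c1ccccn1)=[C:5]=[O:10].[CH2:1]=[O:2]>>C[C:7]1=[C:3](c2ccccn2)[C:5](=[O:10])[O:2][CH2:1][O:6]1`. The starting molecule, `CC(=O)C(=C=O)c1ccccn1`, carries an acetyl group and a ketene unit on one carbon, and its partner is formaldehyde, `C=O`.

Two bonds form: O6-C1, from the acetyl oxygen to the formaldehyde carbon, and C5-O2, from the formaldehyde oxygen to the central carbon of the ketene unit. In the same step C7-C3 rises to a double bond, and O6-C7, C3-C5 and C1-O2 each drop to a single bond. The product, `CC1=C(c2ccccn2)C(=O)OCO1`, carries a six-membered ring with two ring oxygens on one methylene carbon, a ring carbonyl group and a ring carbon-carbon double bond. The group under study stays on that double bond.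

All four groups sit on C3, the atom bonded to both C5 and C7. C3 takes part in neither of the two new bonds. It is a direct neighbour of C5, one end of C5-O2, and it stands two bonds away from O6, one end of O6-C1. As drawn, the groups fall into two pairs by the atom bonded to C3. In the 2-pyridyl and 3-pyridyl members that atom is a carbon of a pyridine ring, and the two differ in the place of the ring nitrogen: the 2-pyridyl ring has it directly bonded to the attachment carbon, and the 3-pyridyl ring has one ring carbon between them. In the dimethoxymethyl and isobutyl members that atom is a saturated carbon. The dimethoxymethyl group has two methoxy groups and one hydrogen on it, and the isobutyl group has a methylene there, attached to a branching carbon with two methyl groups.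

Three questions are open. How high is the barrier for each group? Do the two pairs as drawn stay side by side in the order of barriers? Which other quantity changes from member to member along with the barrier?

From here on, unless something else is named, an energy here is an electronic energy at ωB97M-V/def2-TZVP on geometries from B3LYP-D3(BJ)/def2-SVP in the gas phase, and a barrier is counted from the separated molecules. The calculation ranks the groups in rising order of the barrier in electronic energy above the separated molecules at ωB97M-V/def2-TZVP//B3LYP-D3(BJ)/def2-SVP in the gas phase: the 3-pyridyl member, 4.8 kcal/mol; the dimethoxymethyl member, 6.2 kcal/mol, and the isobutyl member, 6.5 kcal/mol, about the same; the 2-pyridyl member, 8.1 kcal/mol.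

One candidate for a companion quantity is the geometry of the saddle point. How far apart are O6 and C1 there? The optimised structures place the members in rising order of the length of O6-C1 at the transition state: the dimethoxymethyl member, 2.00 Å; the isobutyl member, 2.07 Å; the 2-pyridyl member, 2.15 Å, and the 3-pyridyl member, 2.16 Å, about the same. Does this distance go along with the barrier?

Among the four members, in two of the four pairs that differ in both, the lower barrier in electronic energy above the separated molecules at ωB97M-V/def2-TZVP//B3LYP-D3(BJ)/def2-SVP in the gas phase goes with the shorter O6-C1 distance at the transition state, in the other two with the longer: the two do not go one way together; in one further pair the barrier differs though that distance does not.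

The other new bond runs from the formaldehyde oxygen to C5, and the optimised structures place the members in rising order of the length of C5-O2 at the transition state: the dimethoxymethyl member, 2.05 Å; the isobutyl member, 2.09 Å; the 2-pyridyl member, 2.15 Å, and the 3-pyridyl member, 2.15 Å, about the same. Does this distance go along with the barrier?

Among the four members, in two of the four pairs that differ in both, the lower barrier in electronic energy above the separated molecules at ωB97M-V/def2-TZVP//B3LYP-D3(BJ)/def2-SVP in the gas phase goes with the shorter C5-O2 distance at the transition state, in the other two with the longer: the two do not go one way together; in one further pair the barrier differs though that distance does not.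

Bond orders come next. For these, the bond orders are of Wiberg's kind, in the IAO basis, at B3LYP-D3(BJ)/def2-SVP. How far have O6-C1 and C5-O2 come at the saddle point of each member? For its place on the path, the transition state is early in all four members. Taking the dimethoxymethyl group, O6-C1 has made 29% of its change in bond order at the transition state of the dimethoxymethyl member, and C5-O2 has made 23% of its change in bond order. Turning to the isobutyl group, O6-C1 has made 23% of its change in bond order at the transition state of the isobutyl member, and C5-O2 has made 20% of its change in bond order. Put as a relation between the two bonds, at the transition state of the isobutyl member, O6-C1 and C5-O2 are about equally far along. The pyridyl pair comes next, starting with the 3-pyridyl ring: O6-C1 has made 18% of its change in bond order at the transition state of the 3-pyridyl member, and C5-O2 has made 17% of its change in bond order. With the ring nitrogen beside the attachment carbon, O6-C1 has made 18% of its change in bond order at the transition state of the 2-pyridyl member, and C5-O2 has made 17% of its change in bond order. Within this pair, at the transition state of the 3-pyridyl member, O6-C1 and C5-O2 are about equally far along, and at the transition state of the 2-pyridyl member, O6-C1 and C5-O2 are about equally far along.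

The last quantity belongs to the reaction as a whole and leaves the saddle point aside. Here the computed values rank the members in rising order of the reaction energy in electronic energy between the separate, relaxed molecules of the two sides at ωB97M-V/def2-TZVP//B3LYP-D3(BJ)/def2-SVP in the gas phase: the 3-pyridyl member, -37.5 kcal/mol; the isobutyl member, -36.0 kcal/mol, and the dimethoxymethyl member, -35.4 kcal/mol, about the same; the 2-pyridyl member, -33.6 kcal/mol. Does the reaction energy go along with the barrier here?

Among the four members, in every pair that differs in both, the lower barrier in electronic energy above the separated molecules at ωB97M-V/def2-TZVP//B3LYP-D3(BJ)/def2-SVP in the gas phase goes with the lower reaction energy between the separate, relaxed molecules of the two sides.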